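One new bond and one lost bond define the step `Clc1ccccc1[C@H:8]([CH:1]=[CH2:7])[S:6][C:3]#[N:5]>>Clc1ccccc1/[CH:8]=[CH:1]\[CH2:7][N:5]=[C:3]=[S:6]`: N5-C7 forms and S6-C8 breaks. As drawn, from left to right, this step is a [3,3]-sigmatropic rearrangement of an allylic cyanate or thiocyanate to an isocyanate or isothiocyanate.

In the reactant, C8 carries the chlorophenyl ring and is joined to S6 and C1. C1 is double-bonded to the terminal carbon C7, and S6 is joined to C3, which is triply bonded to N5. The new bond therefore links the nitrogen of the cyano group to the terminal carbon of the allyl unit. The other bonds of the unit change with it: C1-C7 drops to a single bond, and C8-C1 rises to a double bond. At the other end, C3-S6 rises to a double bond, and N5-C3, triple in the reactant, is a double bond in the product. C8, a stereocentre in the reactant, is an alkene carbon in the product. Taken in the sequence N5, C3, S6, C8, C1, C7, the reacting atoms form a ring of six atoms at the saddle point.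

The saddle point and the minima on both sides were optimised at B3LYP-D3(BJ)/def2-SVP in the gas phase. Every other level here is a single point on those structures. How high is the barrier at the level of the optimisation, what do the single points give, and how large is the gap between each of them and that first number?

Unless something else is named, an energy here is an electronic energy at B3LYP-D3(BJ)/def2-SVP in the gas phase, and a barrier is counted from the reactant at its lowest located minimum. For the passage over the saddle point, the calculation gives a 16.4 kcal/mol barrier above the reactant at its lowest located minimum, in electronic energy at B3LYP-D3(BJ)/def2-SVP in the gas phase. The single point without the dispersion term in its name yields a 17.9 kcal/mol barrier above the reactant at its lowest located minimum, in electronic energy at B3LYP/def2-SVP//B3LYP-D3(BJ)/def2-SVP in the gas phase. The remaining single point yields a 24.7 kcal/mol barrier above the reactant at its lowest located minimum, in electronic energy at ωB97X-D/def2-SVP//B3LYP-D3(BJ)/def2-SVP in the gas phase.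

What separates the two ends of the step? The overall change comes to a -14.2 kcal/mol reaction energy between the reactant and the product, each at its lowest located minimum, in electronic energy at B3LYP-D3(BJ)/def2-SVP in the gas phase. The first single point gives a -17.1 kcal/mol reaction energy between the reactant and the product, each at its lowest located minimum, in electronic energy at B3LYP/def2-SVP//B3LYP-D3(BJ)/def2-SVP in the gas phase. The second gives a -15.1 kcal/mol reaction energy between the reactant and the product, each at its lowest located minimum, in electronic energy at ωB97X-D/def2-SVP//B3LYP-D3(BJ)/def2-SVP in the gas phase.

Now the barriers again, each set against the level of the optimisation. Going from B3LYP-D3(BJ)/def2-SVP to B3LYP/def2-SVP//B3LYP-D3(BJ)/def2-SVP, in electronic energy in the gas phase, raises the barrier, counted from the reactant at its lowest located minimum, by 1.5 kcal/mol. Likewise, going from B3LYP-D3(BJ)/def2-SVP to ωB97X-D/def2-SVP//B3LYP-D3(BJ)/def2-SVP, in electronic energy in the gas phase, raises the barrier, counted from the reactant at its lowest located minimum, by 8.3 kcal/mol. Outside that comparison, ωB97M-V/def2-TZVP, which benchmarks usually find more accurate, gives this step a barrier of 26.9 kcal/mol and a reaction energy of -6.3 kcal/mol on the same geometries.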